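Question: for the shift of the allyl group in `C=CCOc1ccccc1F` from oxygen to the ring carbon that bears fluorine, how high is the barrier, how long are the two reacting bonds at the saddle point, and where on the path does that point lie?

The forecaster could see the two drawn structures, the list of bonds that change and the chair shape of the path asked about; no energy, length or bond order of the calculation was available. The labelled reaction is `F[c:8]1[c:7]([O:10][CH2:13][CH:4]=[CH2:5])[cH:2][cH:6][cH:1][cH:9]1>>F[C@:8]1([CH2:5][CH:4]=[CH2:13])[C:7](=[O:10])[CH:2]=[CH:6][CH:1]=[CH:9]1`. In the reactant, O10 links the ring carbon C7 to the methylene carbon C13 of the allyl group, and the neighbouring ring carbon C8 carries the fluorine. In the product `[CH2:13]=[CH:4][CH2:5][C@:8]1(F)[CH:9]=[CH:1][CH:6]=[CH:2][C:7]1=[O:10]`, C8 holds the fluorine and the allyl group alike, and C7 is a carbonyl carbon. The bond C8-C5 forms and the bond O10-C13 breaks.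

The forecaster reasoned that the lone pairs on O10 and the growing carbonyl character at C7 help the cleavage of the carbon-oxygen bond. That bond was therefore expected to be clearly stretched at the saddle point. The forecaster thought that bond making at C8 is the harder part, since C8 already carries fluorine and belongs to a benzene ring whose cyclic conjugation has to be given up in part. The new carbon-carbon bond should therefore still be long, and the forecaster pictured it longer than the breaking one. For the barrier, the forecaster argued that fluorine makes C8 a poorer nucleophile and that building a quaternary centre costs something extra. It reasoned that the dearomatisation and the tightening of the cyclic array add to the cost in free energy. With cleavage advanced and bond making only partly developed, the forecaster concluded that the saddle point would sit in the middle of the path.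

Now the geometry. The optimised chair structure has a C8-C5 distance of 2.20 Å at the transition state. On this carbon-carbon contact: the forecast of 2.25 Å for C8-C5 was 0.05 Å too long, which counts as a hit. For the other reacting bond the same structure shows an O10-C13 distance of 2.20 Å, set against an O10-C13 distance of 1.43 Å at the reactant end of the path. The blind forecast of 1.95 Å for O10-C13 at the transition state was 0.25 Å too short.

The next question is how far each bond has changed; by bond order is meant the Wiberg bond order in the IAO basis, by charge the IAO charge, at B3LYP-D3(BJ)/def2-SVP. In the calculation, C8-C5 has covered 38% of the way to its product bond order at the transition state, while O10-C13 has covered 73% of the way to its product bond order. Over the pair, on average the two forming and breaking bonds stand at 55% of their change in bond order. As to the place of the saddle point, the blind forecast that the transition state would be central holds: the transition state is central.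

The height remains. For this, energies are given in free energy (low modes after Grimme, 1 atm) at PBE0-D3(BJ)/def2-TZVP//B3LYP-D3(BJ)/def2-SVP in the gas phase, unless something else is named, and a barrier is counted from the reactant at its lowest located minimum. The climb from the ether to the chair saddle point comes out as a 34.9 kcal/mol barrier in free energy (low modes after Grimme, 1 atm) above the reactant at its lowest located minimum at PBE0-D3(BJ)/def2-TZVP//B3LYP-D3(BJ)/def2-SVP in the gas phase. Regarding that height, the blind forecast of 33.0 kcal/mol for the barrier in free energy (low modes after Grimme, 1 atm) above the reactant at its lowest located minimum at PBE0-D3(BJ)/def2-TZVP//B3LYP-D3(BJ)/def2-SVP in the gas phase was 1.9 kcal/mol too low, which counts as a hit.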